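Start with what the forecaster had. It saw the structures, the bonds that change, the level and the medium. It saw no number from the calculation. So I begin where it began, with the drawing.

Here is the step: `O=C[C:1]#[N+:3][S-:4].CC[C:2](C=O)=[CH2:6]>>CC[C@:2]1(C=O)[C:1](C=O)=[N:3][S:4][CH2:6]1`.

As drawn, from left to right, this step is a 1,3-dipolar cycloaddition of a nitrile sulfide to an alkene.

Partner A is `O=C[C:1]#[N+:3][S-:4]`, which bears C1, N3 and S4, and partner B is `[CH2:6]=[C:2](C=O)CC`, which bears C2 and C6.

I read the drawing atom by atom. C1 carries a formyl group and a triple bond to N3. N3 has the positive formal charge, and S4 has the negative one. C2 carries an ethyl group and a formyl group, and a double bond joins it to C6, a methylene end. Two bonds form, C1-C2 and S4-C6. C2-C6 drops to a single bond. C1-N3 is drawn double in the product. C2 ends up with four carbon neighbours. The product holds a five-membered ring.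

Now the forecast, barrier before geometry. The forecaster reasoned that both partners carry an aldehyde, so no strong pairing would ease the barrier much. It reasoned that the formyl group on partner A would make sulfur a poorer nucleophile. It expected the new quaternary carbon at C2 to add cost. Against this, the forecaster judged that the dipole would be reactive and its addition strongly exothermic. Then the forecaster guessed a figure for the barrier from these opposing pulls. For the geometry, the forecaster reasoned that large sulfur would make long bonds, so S4-C6 should measure longer than C1-C2. That strong release of energy should place the saddle point early, with both bonds still stretched.

I turn to the calculation. Energies are given in electronic energy at ωB97M-V/def2-TZVP//B3LYP-D3(BJ)/def2-SVP in the gas phase, unless something else is named, and a barrier is counted from the separated molecules.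

What shape does the path have? The path runs in one stage. Its saddle point carries a single imaginary frequency of 330i cm-1.

I take the overall energy next. The computed step has a reaction energy in electronic energy between the separate, relaxed molecules of the two sides at ωB97M-V/def2-TZVP//B3LYP-D3(BJ)/def2-SVP in the gas phase that comes to -55.4 kcal/mol.

Now the climb. The calculation assigns the step a 5.1 kcal/mol barrier in electronic energy above the separated molecules at ωB97M-V/def2-TZVP//B3LYP-D3(BJ)/def2-SVP in the gas phase. The blind forecast of 12.5 kcal/mol for the barrier in electronic energy above the separated molecules at ωB97M-V/def2-TZVP//B3LYP-D3(BJ)/def2-SVP in the gas phase lies 7.4 kcal/mol over the calculated value.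

What does the climb ask of each partner? The electronic distortion energy of partner B at B3LYP-D3(BJ)/def2-SVP in the gas phase, 6.8 kcal/mol, is smaller than that of partner A, 15.5 kcal/mol. Against that stands an electronic interaction energy of -20.9 kcal/mol between the two distorted partners at the transition state at B3LYP-D3(BJ)/def2-SVP in the gas phase.

Then the orbitals. Which pairing has the narrow gap? The gap from the HOMO of partner B to the LUMO of partner A at B3LYP-D3(BJ)/def2-SVP, 3.9 eV, is smaller than the gap from the HOMO of partner A to the LUMO of partner B at B3LYP-D3(BJ)/def2-SVP, 5.1 eV.

I move to the geometry, one bond at a time. The optimised saddle point has C1-C2 at 2.29 Å at the transition state. The forecast of 2.30 Å for C1-C2 is 0.01 Å longer than the calculated value and counts as a hit. The second new bond comes in with S4-C6 at 2.58 Å. The forecast of 2.50 Å for S4-C6 is 0.08 Å shorter than the calculated value and counts as a hit. For scale, I set beside them C1-C2 at 1.55 Å at the product end of the path and S4-C6 at 1.85 Å.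

How far have the bonds come? I need a definition for that. Bond orders are Wiberg bond orders in the IAO basis, at B3LYP-D3(BJ)/def2-SVP. The two new bonds show a bond order of 0.25 for C1-C2 at the transition state and a bond order of 0.34 for S4-C6. The two bonds being given up show a bond order of 2.11 for C1-N3 and a bond order of 1.51 for C2-C6.

I put those on a common scale. C1-C2 has covered 27% of the way to its product bond order, and S4-C6 has covered 34% of the way to its product bond order. On average the two forming bonds stand at 30% of their change in bond order. The calculation rates the pair with a synchronicity of 0.87 at the transition state.

One more look, at the motion across the saddle point. C1-C2 makes up 68% of the stretching of the two forming bonds in the imaginary mode, and S4-C6 makes up 32% of the stretching of the two forming bonds in the imaginary mode.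

Last, the place of the saddle point along the path: the blind forecast that the transition state would be early holds: the saddle point is early.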